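`C[C:3]1=[C:2](c2c(F)c(F)c(F)c(F)c2F)[CH2:9][O:6][S@@:5](=O)[CH2:1]1>>C[C:3]([C:2](c1c(F)c(F)c(F)c(F)c1F)=[CH2:9])=[CH2:1].O=[S:5]=[O:6]`

`C[C:3]1=[C:2](c2cccc([N+](=O)[O-])c2)[CH2:9][O:6][S@@:5](=O)[CH2:1]1>>C[C:3]([C:2](c1cccc([N+](=O)[O-])c1)=[CH2:9])=[CH2:1].O=[S:5]=[O:6]`

The pair shown is made of two reactions of a single class: each time, from left to right as drawn, a retro-hetero-Diels-Alder loss of sulfur dioxide from a sultine to a diene.

Both reactions start from one framework on the left-hand side: a six-membered ring of C1, S5, O6, C9, C2 and C3, with a double bond between C2 and C3, a methyl group on C3 and a second oxygen on S5 outside the ring. Both end in two separate molecules on the right-hand side: a diene, with C1 and C9 as its methylene ends, and sulfur dioxide, which holds S5 and O6.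

The bond changes are the same in the pentafluorophenyl member and the 3-nitrophenyl member. C1-S5 breaks and C9-O6 breaks, and the ring is gone. C1-C3 rises to a double bond, and C2-C9 rises to a double bond. C3-C2 drops to a single bond, which links the two double bonds of the diene. O6-S5 rises to a double bond in sulfur dioxide.

The one group that is changed stands on C2. In the pentafluorophenyl member it is a benzene ring with fluorine on all five of its remaining ring carbons. In the 3-nitrophenyl member it is a benzene ring with a single nitro group, meta to the bond to C2. On both sides of each reaction this group is bonded directly to C2, an atom whose bonds change, and it is next to C3 and C9. The fluorine atoms and the nitro group stand further off, on the benzene ring.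

Neither the level nor the medium changes: each number is a reaction energy at B3LYP-D3(BJ)/def2-SVP in the gas phase; lower means more negative or less positive, and a lower member is named only where the two differ by more than 1.0 kcal/mol; one definition serves both members: right-hand side less left-hand side, taken between the separate, relaxed molecules of the two sides; the four numbers rest on the structures optimised at B3LYP-D3(BJ)/def2-SVP, on which the harmonic frequencies are computed at the same level; free energy is meant at 298.15 K, with each molecule as an ideal gas at 1 atm; one molecule ends as two in both reactions: translation and rotation are gained at the cost of vibration, a gain of entropy that the free energy counts and the electronic energy does not.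

The reaction energies in electronic energy are 17.6 kcal/mol (the pentafluorophenyl member) and 16.5 kcal/mol (the 3-nitrophenyl member): a difference of 1.1 kcal/mol, and the 3-nitrophenyl member lies lower.

In free energy the reaction energy of the pentafluorophenyl member is 1.1 kcal/mol and that of the 3-nitrophenyl member 0.8 kcal/mol: too close to call, the difference being 0.3 kcal/mol.

On paper, the 3-nitrophenyl member's reaction forwards and the pentafluorophenyl member's backwards add up to an exchange, whose energy is the 3-nitrophenyl member's reaction energy less the pentafluorophenyl member's.

Between electronic energy and free energy the shifts in reaction energy are -16.5 kcal/mol for the pentafluorophenyl member, -15.7 kcal/mol for the 3-nitrophenyl member; the difference between the two changes by 0.8 kcal/mol, from -1.1 kcal/mol to -0.3 kcal/mol.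

Within the class (306 counted pairs from 266 reactions), 0.4 kcal/mol is the median size of a difference's change, 16.2 kcal/mol that of a reaction energy's shift; in eight pairs out of ten the change is 0.7 kcal/mol or less; a lower member can be named in electronic energy in 159 pairs: in free energy the same member is lower in 138, the other in none, and the call is too close in 21; this pair is one of the pairs counted for the class.

For a pair of the class that was not counted, take the difference in free energy to be its value in electronic energy: within 0.7 kcal/mol of that value eight times out of ten; the lower member stays the lower in 138 of 159 pairs that can be ranked; for a single reaction energy the median shift is 16.2 kcal/mol: at least twice a difference's 0.4 kcal/mol; agreement between the two settings is counted; the accuracy of the harmonic treatment is a separate matter.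

For this pair the rule is off by 0.8 kcal/mol, a miss outside the 0.7 kcal/mol that covers eight pairs in ten; the ranking that can be given in electronic energy, with the 3-nitrophenyl member lower, is too close to call in free energy.

How often such an estimate holds was counted on some computed cases of the class; for further cases it may hold less often.

Oxidised sulfur needs a larger basis than def2-SVP. On the same geometries the more reliable ωB97M-V/def2-TZVP gives electronic reaction energies of +10.6 kcal/mol for the pentafluorophenyl member and +10.0 kcal/mol for the 3-nitrophenyl member. In free energy that makes -5.9 kcal/mol for the pentafluorophenyl member and -5.7 kcal/mol for the 3-nitrophenyl member, which is downhill, not uphill.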